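`CC(C)/[CH:3]=[CH:1]/[CH2:2][N+:7](C)(C)[O-:6]`

Start with the chain. C3 carries an isopropyl group and is joined by the double bond to C1, which bears only a hydrogen. C2, the methylene next to C1, is attached to N7. N7 carries two methyl groups and a formal positive charge, and O6 on that nitrogen carries a formal negative charge.

Here is the reaction as drawn: `CC(C)/[CH:3]=[CH:1]/[CH2:2][N+:7](C)(C)[O-:6]>>CC(C)[C@H:3]([CH:1]=[CH2:2])[O:6][N:7](C)C`. As drawn, from left to right, this step is a [2,3]-Meisenheimer rearrangement of an allylic amine oxide. C3-O6 forms and C2-N7 breaks. C1-C2 rises to a double bond and C3-C1 drops to a single bond. The isopropyl group ends up on the carbon that now holds the oxygen.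

For anyone planning around this step, two questions are open. How high is the barrier, and how far does that number change from one level of theory to another?

The saddle point and the minima on both sides were optimised at B3LYP-D3(BJ)/def2-SVP, and every other level here is a single point on those structures. Unless the sentence names something else, read every energy as electronic energy at B3LYP-D3(BJ)/def2-SVP in the gas phase and every barrier as measured from the reactant at its lowest located minimum. The optimised structures themselves give a barrier that comes to 9.9 kcal/mol in electronic energy above the reactant at its lowest located minimum at B3LYP-D3(BJ)/def2-SVP in the gas phase. The first single point brings a barrier that comes to 13.9 kcal/mol in electronic energy above the reactant at its lowest located minimum at B3LYP-D3(BJ)/def2-TZVP//B3LYP-D3(BJ)/def2-SVP in the gas phase. Next stands a barrier that comes to 17.1 kcal/mol in electronic energy above the reactant at its lowest located minimum at PBE0-D3(BJ)/def2-TZVP//B3LYP-D3(BJ)/def2-SVP in the gas phase. Then comes a barrier that comes to 22.9 kcal/mol in electronic energy above the reactant at its lowest located minimum at M06-2X/def2-TZVP//B3LYP-D3(BJ)/def2-SVP in the gas phase. The last single point has a barrier that comes to 16.3 kcal/mol in electronic energy above the reactant at its lowest located minimum at ωB97X-D/def2-SVP//B3LYP-D3(BJ)/def2-SVP in the gas phase.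

Now the product end of the step. How much energy separates the two ends? The optimised structures have a reaction energy that comes to -16.3 kcal/mol in electronic energy between the reactant and the product, each at its lowest located minimum at B3LYP-D3(BJ)/def2-SVP in the gas phase. The first single point brings a reaction energy that comes to -11.2 kcal/mol in electronic energy between the reactant and the product, each at its lowest located minimum at B3LYP-D3(BJ)/def2-TZVP//B3LYP-D3(BJ)/def2-SVP in the gas phase. Next stands a reaction energy that comes to -10.6 kcal/mol in electronic energy between the reactant and the product, each at its lowest located minimum at PBE0-D3(BJ)/def2-TZVP//B3LYP-D3(BJ)/def2-SVP in the gas phase. Then comes a reaction energy that comes to -11.6 kcal/mol in electronic energy between the reactant and the product, each at its lowest located minimum at M06-2X/def2-TZVP//B3LYP-D3(BJ)/def2-SVP in the gas phase. The last single point has a reaction energy that comes to -16.8 kcal/mol in electronic energy between the reactant and the product, each at its lowest located minimum at ωB97X-D/def2-SVP//B3LYP-D3(BJ)/def2-SVP in the gas phase.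

That leaves the barrier set against the geometry's own level, in the same order. For the first single point, going from B3LYP-D3(BJ)/def2-SVP to B3LYP-D3(BJ)/def2-TZVP//B3LYP-D3(BJ)/def2-SVP, in electronic energy in the gas phase, raises the barrier, counted from the reactant at its lowest located minimum, by 4.0 kcal/mol. For the second, going from B3LYP-D3(BJ)/def2-SVP to PBE0-D3(BJ)/def2-TZVP//B3LYP-D3(BJ)/def2-SVP, in electronic energy in the gas phase, raises the barrier, counted from the reactant at its lowest located minimum, by 7.2 kcal/mol. For the third, going from B3LYP-D3(BJ)/def2-SVP to M06-2X/def2-TZVP//B3LYP-D3(BJ)/def2-SVP, in electronic energy in the gas phase, raises the barrier, counted from the reactant at its lowest located minimum, by 13.0 kcal/mol. For the fourth, going from B3LYP-D3(BJ)/def2-SVP to ωB97X-D/def2-SVP//B3LYP-D3(BJ)/def2-SVP, in electronic energy in the gas phase, raises the barrier, counted from the reactant at its lowest located minimum, by 6.4 kcal/mol.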